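In the step as drawn, `C[CH2:5][OH:4].Fc1cccc(C[CH:2]=[O:3])c1>>C[CH:5]=[O:4].Fc1cccc(C[CH2:2][OH:3])c1`, C5 carries a methyl group and O4, and C2, bonded to O3, carries a methylene group that leads to a benzene ring with a fluorine on it. H5 stands on C5 and H4 on O4. Reading the two sides against each other, H5-C5 and O4-H4 break, and H5-C2 and H4-O3 form; C5-O4 rises to a double bond and C2-O3 drops to a single bond. As drawn, from left to right, this step is an uncatalysed transfer of two hydrogens from an alcohol to a carbonyl group. The saddle point and the minima on both sides were optimised at B3LYP-D3(BJ)/def2-SVP; every other level is a single point on those structures. How high does the saddle point stand above the two starting molecules, and how far does that number differ from level to level? What does each level give for the energy between the two sides?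

Unless the sentence names something else, read every energy as electronic energy at B3LYP-D3(BJ)/def2-SVP in the gas phase and every barrier as measured from the separated molecules. The calculation gives a 17.3 kcal/mol barrier at B3LYP-D3(BJ)/def2-SVP in the gas phase, in electronic energy, above the separated molecules. The energy balance of the step comes to a -3.0 kcal/mol reaction energy at B3LYP-D3(BJ)/def2-SVP in the gas phase, in electronic energy, between the separate, relaxed molecules of the two sides.

The first single point to take up keeps the basis set of the optimisation and comes to a 23.5 kcal/mol barrier at B3LYP/def2-SVP//B3LYP-D3(BJ)/def2-SVP in the gas phase, in electronic energy, above the separated molecules. Its energy balance is a -2.3 kcal/mol reaction energy at B3LYP/def2-SVP//B3LYP-D3(BJ)/def2-SVP in the gas phase, in electronic energy, between the separate, relaxed molecules of the two sides. In electronic energy in the gas phase, the change from B3LYP-D3(BJ)/def2-SVP to B3LYP/def2-SVP//B3LYP-D3(BJ)/def2-SVP raises the barrier, counted from the separated molecules, by 6.2 kcal/mol.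

Another basis set with that same functional yields a 26.9 kcal/mol barrier at B3LYP/6-31G(d)//B3LYP-D3(BJ)/def2-SVP in the gas phase, in electronic energy, above the separated molecules. Its energy balance is a -2.1 kcal/mol reaction energy at B3LYP/6-31G(d)//B3LYP-D3(BJ)/def2-SVP in the gas phase, in electronic energy, between the separate, relaxed molecules of the two sides. In electronic energy in the gas phase, the change from B3LYP-D3(BJ)/def2-SVP to B3LYP/6-31G(d)//B3LYP-D3(BJ)/def2-SVP raises the barrier, counted from the separated molecules, by 9.6 kcal/mol.

A different functional on the basis set of the optimisation yields a 15.2 kcal/mol barrier at PBE0-D3(BJ)/def2-SVP//B3LYP-D3(BJ)/def2-SVP in the gas phase, in electronic energy, above the separated molecules. Its energy balance is a -3.2 kcal/mol reaction energy at PBE0-D3(BJ)/def2-SVP//B3LYP-D3(BJ)/def2-SVP in the gas phase, in electronic energy, between the separate, relaxed molecules of the two sides. In electronic energy in the gas phase, the change from B3LYP-D3(BJ)/def2-SVP to PBE0-D3(BJ)/def2-SVP//B3LYP-D3(BJ)/def2-SVP lowers the barrier, counted from the separated molecules, by 2.1 kcal/mol.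

The last two levels share a functional and differ in basis set. The first of the pair returns a 26.1 kcal/mol barrier at ωB97X-D/6-311+G(d,p)//B3LYP-D3(BJ)/def2-SVP in the gas phase, in electronic energy, above the separated molecules, and its energy balance is a -2.5 kcal/mol reaction energy at ωB97X-D/6-311+G(d,p)//B3LYP-D3(BJ)/def2-SVP in the gas phase, in electronic energy, between the separate, relaxed molecules of the two sides. In electronic energy in the gas phase, the change from B3LYP-D3(BJ)/def2-SVP to ωB97X-D/6-311+G(d,p)//B3LYP-D3(BJ)/def2-SVP raises the barrier, counted from the separated molecules, by 8.8 kcal/mol. The second returns a 26.0 kcal/mol barrier at ωB97X-D/def2-TZVP//B3LYP-D3(BJ)/def2-SVP in the gas phase, in electronic energy, above the separated molecules, and its energy balance is a -2.6 kcal/mol reaction energy at ωB97X-D/def2-TZVP//B3LYP-D3(BJ)/def2-SVP in the gas phase, in electronic energy, between the separate, relaxed molecules of the two sides. In electronic energy in the gas phase, the change from B3LYP-D3(BJ)/def2-SVP to ωB97X-D/def2-TZVP//B3LYP-D3(BJ)/def2-SVP raises the barrier, counted from the separated molecules, by 8.7 kcal/mol.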